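Notes on `Cl[C:4]#[N+:1][O-:9].[CH2:2]=[S:5]>>Cl[C:4]1=[N:1][O:9][CH2:2][S:5]1`, starting from the frontier orbitals. Partner A is `[O-:9][N+:1]#[C:4]Cl`, which bears N1, C4 and O9, and partner B is `[CH2:2]=[S:5]`, which bears C2 and S5. Partner A carries the HOMO of partner A at -7.2 eV at B3LYP-D3(BJ)/def2-SVP and the LUMO of partner A at -0.4 eV at B3LYP-D3(BJ)/def2-SVP. Partner B carries the HOMO of partner B at -6.2 eV at B3LYP-D3(BJ)/def2-SVP and the LUMO of partner B at -2.5 eV at B3LYP-D3(BJ)/def2-SVP. Two pairings of filled and empty orbital are open, and the question is which one sits closer. The gap from the HOMO of partner B to the LUMO of partner A at B3LYP-D3(BJ)/def2-SVP, 5.8 eV, is larger than the gap from the HOMO of partner A to the LUMO of partner B at B3LYP-D3(BJ)/def2-SVP, 4.7 eV. Keep that in mind for the charge question further down.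

The step drawn here, read from left to right, is a 1,3-dipolar cycloaddition of a nitrile oxide to a thiocarbonyl group.

Now the drawing. C4 carries the chlorine and is triply bonded to N1, and N1 carries O9, the atom with the formal minus charge; N1 holds the formal plus charge. C2 is a methylene end, double-bonded to S5. Two bonds have to form: C4-S5 and O9-C2. S5-C2 drops to a single bond, and C4-N1 drops to a double bond. The product is a ring of five atoms with the chlorine still on C4. Open questions: how far apart do these atom pairs stand at the saddle point, does one new bond run ahead of the other, how far along the path does the saddle point lie, and which partner gives electrons?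

The saddle point shows 2.58 Å for C4-S5 and 2.40 Å for O9-C2 at the transition state. The product ring has C4-S5 measuring 1.78 Å at the product end of the path and O9-C2 measuring 1.42 Å. Next, the bonding at the saddle point. Charges are IAO charges and bond orders are Wiberg bond orders in the IAO basis, at B3LYP-D3(BJ)/def2-SVP. The bond order of C4-S5 at the transition state, 0.19, and that of O9-C2, 0.19, are about the same. C4-S5 has covered 17% of the way to its product bond order at the transition state, and O9-C2 has covered 16% of the way to its product bond order. C4-S5 and O9-C2 are about equally far along at the transition state, with a synchronicity of 0.97 at the transition state. The bonds already present carry a C4-N1 bond order of 2.12 at the transition state, an O9-N1 bond order of 1.44 and an S5-C2 bond order of 1.78. The saddle point is early, and the two forming bonds have made 16% of their change in bond order on average at the transition state. The path has a single stage. As for the direction of electron flow, partner A has given up 0.06 e of charge at the transition state, and partner B has taken up 0.06 e of charge at the transition state.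

Now the energy. Energies are given in electronic energy at ωB97M-V/def2-TZVP//B3LYP-D3(BJ)/def2-SVP in the gas phase, unless something else is named, and a barrier is counted from the separated molecules. The calculation gives a barrier of -0.1 kcal/mol in electronic energy above the separated molecules at ωB97M-V/def2-TZVP//B3LYP-D3(BJ)/def2-SVP in the gas phase. The climb to the saddle point comes to a barrier of 3.7 kcal/mol in electronic energy above the complex of the two partners at ωB97M-V/def2-TZVP//B3LYP-D3(BJ)/def2-SVP in the gas phase. The separated molecules first bind to a complex that lies 3.8 kcal/mol below them; the saddle point lies above that complex and below the separated molecules: hence the minus sign. The step ends with a reaction energy in electronic energy between the separate, relaxed molecules of the two sides at ωB97M-V/def2-TZVP//B3LYP-D3(BJ)/def2-SVP in the gas phase that comes to -59.0 kcal/mol.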